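The forecaster saw the drawn structures, the list of bonds that change, the method and the medium; it saw no energy, no length and no bond order. The reactant `CC[C@@H:4]1[O:3][CH2:1][CH2:2][CH2:5]1` is a saturated ring of five atoms, four carbons and the oxygen O3, with an ethyl group on C4. The products are the alkene `[CH2:2]=[CH:5][CH2:4]CC` and formaldehyde `[CH2:1]=[O:3]`. To get from one side to the other, H5 must pass between two neighbouring carbons: C5-H5 breaks and C4-H5 forms. In the same step C2-C1 breaks and C4-O3 breaks, which cuts the ring into two pieces. C5-C2 rises to a double bond in the alkene, and C1-O3 rises to a double bond in formaldehyde. The reacting atoms C4, O3, C1, C2, C5 and H5 form a ring of six atoms at the transition state.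

The forecaster pictured a single cyclic shift of these six atoms. It reasoned that the cost should come from loosening several sigma bonds at once, and it mistakenly thought that only the new carbonyl pi bond and the opening of the ring would pay some of this back, though the new alkene pi bond and the new C4-H5 bond do so too. The forecaster judged the reaction to be endothermic, since strong sigma bonds would be traded for pi bonds. From this it expected a transition state shifted toward the product side. C2-C1 should then be strongly stretched there, and C5-H5 was expected to be stretched beyond its normal length while still partly bonded.

The geometry comes before the energy. The migrating hydrogen starts with a C5-H5 distance of 1.10 Å at the reactant end of the path, and the optimised saddle point has a C5-H5 distance of 1.35 Å at the transition state. On this length, the forecast of 1.35 Å for C5-H5 was exactly right, which counts as a hit. On the other side of the hydrogen, C4-H5 at the transition state, 1.34 Å, and C5-H5, 1.35 Å, are about the same. The vibration that carries the system over the saddle point has a single imaginary frequency of 1229i cm-1; within it, C5-H5 makes up 50% of the stretching of the four forming and breaking bonds in the imaginary mode, and C4-H5 makes up 44% of the stretching of the four forming and breaking bonds in the imaginary mode. The carbon-carbon bond of the ring begins with a C2-C1 distance of 1.53 Å at the reactant end of the path and reaches a C2-C1 distance of 1.83 Å at the transition state. The forecast of 2.15 Å for C2-C1 was 0.32 Å too long. The carbon-oxygen bond goes from a C4-O3 distance of 1.43 Å at the reactant end of the path to a C4-O3 distance of 2.38 Å at the transition state.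

How far has each bond come? For this question the bond orders are of Wiberg's kind, in the IAO basis and the charges are IAO charges, at B3LYP-D3(BJ)/def2-SVP. By this count C4-O3 has made 78% of its change in bond order at the transition state, whereas C2-C1 has made 39% of its change in bond order. For the two bonds to hydrogen, C5-H5 has made 55% of its change in bond order and C4-H5 has made 49% of its change in bond order. Between the two ring bonds, along the path C2-C1 lags behind C4-O3. Over the whole set, on average the four forming and breaking bonds stand at 55% of their change in bond order at the transition state. As to where the saddle point lies, the blind forecast that the transition state would be late does not hold: the transition state is central.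

The height remains. For the energies, what follows is electronic energy at ωB97M-V/def2-TZVP on geometries from B3LYP-D3(BJ)/def2-SVP in the gas phase wherever nothing else is named, with each barrier counted from the minimum at the reactant end of the path. The calculation finds a reaction energy in electronic energy between the minima at the two ends of the path at ωB97M-V/def2-TZVP//B3LYP-D3(BJ)/def2-SVP in the gas phase that comes to 30.9 kcal/mol. The climb to the saddle point comes out as a 92.5 kcal/mol barrier in electronic energy above the minimum at the reactant end of the path at ωB97M-V/def2-TZVP//B3LYP-D3(BJ)/def2-SVP in the gas phase. The blind forecast of 62.0 kcal/mol for the barrier in electronic energy above the minimum at the reactant end of the path at ωB97M-V/def2-TZVP//B3LYP-D3(BJ)/def2-SVP in the gas phase was 30.5 kcal/mol too low.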